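Start at the ring of atoms in which the bonds change, six atoms at the saddle point, arranged as a boat, and read them off the reaction as drawn: `CC(C)(C)O[C:9]([CH2:8][CH2:6][CH:5]=[CH2:3])=[CH2:7]>>CC(C)(C)O[C:9](=[CH2:8])[CH2:7][CH2:3][CH:5]=[CH2:6]`. As drawn, from left to right, this step is a Cope rearrangement.

Left side: the reactant is an open chain of six carbons, running C7, C9, C8, C6, C5, C3, with a double bond at each end of it. The double bond C9-C7 sits at one end and the double bond C3-C5 at the other. Between them stand two methylene carbons, C8 and C6, joined by the single bond C6-C8. Neither drawn molecule contains a ring. The chain ends, C7 and C3, are terminal methylene carbons, and they are the atoms that meet.

So the account of the step goes like this. The new bond C3-C7 forms between the two chain ends, and in the same step C6-C8 breaks. One bond forms and one breaks. The double bonds move along the chain: C8-C9 rises to a double bond, C5-C6 rises to a double bond, C9-C7 drops to a single bond, and C3-C5 drops to a single bond.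

Right side: the product is again an open chain of six carbons, now running C8, C9, C7, C3, C5, C6. Its double bonds are C8-C9 at one end and C5-C6 at the other, and its two methylene carbons between them, C7 and C3, are joined by the new bond. Strip the labels and the two sides are the same structure. C8 and C7 have traded roles, and so have C6 and C3.

Now the groups on the reacting atoms. C9 bears the one substituent of the step, a tert-butoxy group, attached through its oxygen, and C9 carries no hydrogen. That oxygen lies outside the six reacting atoms. C9 stands between C7 and C8, so the group sits next to one end of the forming bond and one end of the breaking bond. C3, C6, C7 and C8 each carry two hydrogens in the reactant, and C5 carries one. The unit C3, C5, C6 bears hydrogens alone.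

Energies are electronic, at B3LYP-D3(BJ)/def2-SVP in the gas phase, counted from the minimum at the reactant end of the path; how far a bond has come means the share made of its change in Wiberg bond order between the path's two ends.

The step has a barrier of 37.7 kcal/mol and a reaction energy of -2.7 kcal/mol.

At the saddle point C3-C7 measures 2.15 Å (bond order 0.44) and C6-C8 measures 2.12 Å (bond order 0.46).

The 509 steps of its class, computed alike, have a median of 49% for how far the two forming and breaking bonds have come at the saddle point, and eight of ten lie between 47% and 53%; here it is 49% on the mean: this step lies inside that span.

Of these steps the half with a reaction energy of -2.0 kcal/mol or under has its saddle points at a median of 48%, the other half at 50%: in this class the bonds have come less far at the saddle points of the steps with the lower reaction energies; this step is of the half with the lower reaction energies.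

Three classes computed alike, in the order of their median reaction energies, each with that median and with the median of how far the bonds have come at its saddle points: 78 steps of the kind a Diels-Alder reaction with an alkyne as the dienophile: -54.9 kcal/mol, 29%; 614 steps of the kind a hetero-Diels-Alder reaction of a diene with a heterodienophile: -15.4 kcal/mol, 43%; this step's own class, 509 steps: -2.0 kcal/mol, 49%.

Within 4 points of the median of this step's class: there lie eight of ten or more of its steps, and so much a next step of the class has to allow for; less far the lower that next step's reaction energy.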